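`FC(F)(F)[C@@H:2]1[CH:3]=[N:1][CH2:9]1`

The bonds to account for are C2-C9, which has to break, and C2-C3, N1-C9 and C3-N1, which change their order, in `FC(F)(F)[C@@H:2]1[CH:3]=[N:1][CH2:9]1>>FC(F)(F)/[CH:2]=[CH:3]\[N:1]=[CH2:9]`. The step drawn here, read from left to right, is a four-electron ring opening of a 1-azetine. No pair of atoms that starts apart ends up joined here, and no hydrogen moves from one atom to another. The reactant, `FC(F)(F)[C@@H:2]1[CH:3]=[N:1][CH2:9]1`, is a ring of four atoms: C2, C3, N1 and C9, in that order, with C9 bonded back to C2. Its one double bond lies between C3 and N1, across the ring from C2-C9. C2 carries the trifluoromethyl group and one hydrogen, and it is the one stereocentre of the molecule. C3 carries one hydrogen. N1 carries neither hydrogen nor substituent, and its two neighbours are C3 and C9. C9 is a ring methylene with two hydrogens. The trifluoromethyl group stands outside the ring, and none of its bonds changes between the two drawings. In the product, `[CH2:9]=[N:1]/[CH:3]=[CH:2]\C(F)(F)F`, the ring is gone: C2-C9 is lost, C2-C3 rises to a double bond, N1-C9 rises to a double bond, and C3-N1 drops to a single bond. That leaves an open chain with two double bonds, joined through N1 and C3. C9 is now a methylene end, and C2 is no longer a stereocentre. The double bond between C2 and C3 is drawn with the trifluoromethyl group and N1 on the same side. The geometries come from B3LYP-D3(BJ)/def2-SVP; the barriers, electronic energies in the gas phase, count from the reactant at its lowest located minimum. 37.1 kcal/mol at B3LYP-D3(BJ)/def2-SVP, 40.3 kcal/mol at ωB97M-V/def2-TZVP: this step's barrier moves by +3.2 kcal/mol between the two. The 328 steps of its class computed alike show +3.7 kcal/mol in the median for that change, eight of ten between +2.7 kcal/mol and +5.3 kcal/mol: this step lies inside that span. What to allow for on a next step of this class computed alike: 1.6 kcal/mol around the barrier at B3LYP-D3(BJ)/def2-SVP with the class's median added, as in eight of ten or more of these steps. For this step the sum is 40.8 kcal/mol and the barrier at ωB97M-V/def2-TZVP 40.3 kcal/mol: 0.5 kcal/mol apart, within the allowance.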